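Acetoxy member: `CC(=O)O[CH:9]=[CH2:7].N#Cc1cccc([C:8](=[O:5])[O:2][OH:4])c1>>CC(=O)O[C@H:9]1[CH2:7][O:4]1.N#Cc1cccc([C:8]([OH:5])=[O:2])c1`

Pentafluoroethyl member: `FC(F)(F)C(F)(F)[CH:9]=[CH2:7].N#Cc1cccc([C:8](=[O:5])[O:2][OH:4])c1>>FC(F)(F)C(F)(F)[C@H:9]1[CH2:7][O:4]1.N#Cc1cccc([C:8]([OH:5])=[O:2])c1`

As drawn, from left to right, either reaction is an epoxidation of an alkene by a peracid (the Prilezhaev reaction).

The single change between the two structures is the group on C9: an acetoxy group in the acetoxy member, a pentafluoroethyl group in the pentafluoroethyl member. That group is bonded directly to C9, one of the two alkene carbons, and C9 gains a bond in the reaction. C7, the other alkene carbon, is a methylene end. In the acetoxy member the atom on C9 is the ester oxygen of vinyl acetate, with the acetyl carbonyl one atom further out. In the pentafluoroethyl member it is a carbon with two fluorines, and a trifluoromethyl group hangs on that carbon. The oxidant is the same in both: a peroxybenzoic acid with a cyano group meta to the peracid function. Its chain runs C8, O2, O4, H4, with O5 as the carbonyl oxygen on C8.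

Now the bonds, the same for both members. O4 is the oxygen handed over: C7-O4 and C9-O4 form, so a three-membered ring closes, and C7-C9 drops to a single bond. O4-O2 breaks and O4-H4 breaks. H4 ends up on O5 as H4-O5 forms. On the acid side, O2-C8 rises to a double bond and C8-O5 drops to a single bond. The products are the epoxide carrying the unchanged group on C9, and meta-cyanobenzoic acid, with O2 as its carbonyl oxygen and O5 as its hydroxyl oxygen.

The energies at both levels rest on the geometries optimised at B3LYP-D3(BJ)/def2-SVP; electronic energy and the gas phase apply to every barrier here; gaps of 1.0 kcal/mol or less are left uncalled; either member's barrier starts from the separated molecules. At B3LYP-D3(BJ)/def2-SVP one finds a barrier of 9.3 kcal/mol for the acetoxy member and of 15.7 kcal/mol for the pentafluoroethyl member, a gap of 6.4 kcal/mol with the acetoxy member as the lower. The acetoxy member comes to a barrier of 21.1 kcal/mol at ωB97M-V/def2-TZVP, the pentafluoroethyl member to one of 27.8 kcal/mol; the gap is 6.7 kcal/mol, and the lower barrier is the acetoxy member's. Set against B3LYP-D3(BJ)/def2-SVP, ωB97M-V/def2-TZVP moves the acetoxy member's barrier by +11.8 kcal/mol and the pentafluoroethyl member's by +12.1 kcal/mol; the gap between the two, counted as the pentafluoroethyl member's barrier less the acetoxy member's, changes from +6.4 kcal/mol to +6.7 kcal/mol, by 0.3 kcal/mol. Among 474 counted pairs that 397 reactions of the class form, a single barrier moves by a median of 11.5 kcal/mol, the gap of a pair by a median of 0.7 kcal/mol, signs left aside; eight of ten gaps stay within 1.3 kcal/mol; where the gap is called at B3LYP-D3(BJ)/def2-SVP, in 354 pairs, the order holds at ωB97M-V/def2-TZVP in 334, turns in 2 and is too close to call in 18; this pair is one of those counted. Turning to a further pair of the class, the gap at ωB97M-V/def2-TZVP is usually found within 1.3 kcal/mol of the gap at B3LYP-D3(BJ)/def2-SVP; against a gap's 0.7 kcal/mol, a barrier's own median move is 11.5 kcal/mol: twice as much or more; these numbers are on the change of level alone, not on how true either level is. For this pair the gap's move is 0.3 kcal/mol: within the 1.3 kcal/mol that covers eight cases of ten; and the order stands: the lower barrier is the acetoxy member's at B3LYP-D3(BJ)/def2-SVP and at ωB97M-V/def2-TZVP.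

How often such an estimate holds was counted on some computed cases of the class; for further cases it may hold less often.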